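`COC[C:4]#[C:8][CH2:1][O:5][S@:7](C)=O>>COC[C:4](=[C:8]=[CH2:1])[S:7](C)(=O)=[O:5]`

`C[S@@:7](=O)[O:5][CH2:1][C:8]#[C:4]c1cccc(Cl)c1>>C[S:7](=O)(=[O:5])[C:4](c1cccc(Cl)c1)=[C:8]=[CH2:1]`

One class holds both reactions shown: taken from left to right as drawn, either one is a [2,3] rearrangement of a propargyl sulfinate to an allenyl sulfone.

The single change between the two structures is the group on C4: the methoxymethyl member carries a methoxymethyl group there, the 3-chlorophenyl member a 3-chlorophenyl group. The left-hand side of each reaction is a propargyl sulfinate, in which C4 is triply bonded to C8, C8 is bonded to the methylene carbon C1, and C1 is bonded through O5 to the sulfur S7. The right-hand side is an allenyl sulfone, with the allene chain C4, C8, C1 ending in a methylene group at C1 and the sulfonyl sulfur S7 attached to C4. The same bonds differ between the two sides in both members. C4-S7 is a new bond. C1-O5 is lost. C8-C1 rises to a double bond, O5-S7 rises to a double bond, and C4-C8 drops from a triple to a double bond. On both sides the changed group is bonded directly to C4, an atom whose bonds change. In the methoxymethyl member the attached atom is the methylene carbon of the group, with the ether oxygen beyond it; in the 3-chlorophenyl member it is a ring carbon, with the chlorine at the meta position of the ring.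

Neither the kind of energy nor the medium changes: each number is an electronic reaction energy in the gas phase; structures are not part of the comparison: reactants and products are those optimised at B3LYP-D3(BJ)/def2-SVP for both levels; one definition serves both members: right-hand side less left-hand side, taken between the reactant and the product, each at its lowest located minimum; lower means more negative or less positive, and a lower member is named only where the two differ by more than 1.0 kcal/mol. Taken at B3LYP/def2-SVP, the reaction energy is 0.1 kcal/mol in the methoxymethyl member's case and 5.7 kcal/mol in the 3-chlorophenyl member's, so that the methoxymethyl member lies 5.6 kcal/mol lower. At B3LYP-D3(BJ)/def2-SVP, -1.9 kcal/mol is computed as the reaction energy of the methoxymethyl member, 1.5 kcal/mol as that of the 3-chlorophenyl member; the methoxymethyl member's reaction energy is the lower of the two, by 3.4 kcal/mol. The difference, the 3-chlorophenyl member's reaction energy less the methoxymethyl member's, is itself a reaction energy: that of a formal exchange, the 3-chlorophenyl member's reaction run forwards and the methoxymethyl member's run backwards. The step from B3LYP/def2-SVP to B3LYP-D3(BJ)/def2-SVP changes the reaction energy of the methoxymethyl member by -2.0 kcal/mol and that of the 3-chlorophenyl member by -4.2 kcal/mol; with its sign, the difference is +5.6 kcal/mol before and +3.4 kcal/mol after the change, 2.2 kcal/mol apart. Within the class (41 counted pairs from 35 reactions), signs aside, the median is 2.6 kcal/mol for a reaction energy's shift and 0.5 kcal/mol for a difference's change, and 1.9 kcal/mol bounds the change in eight pairs out of ten; ranking is possible at B3LYP/def2-SVP for 14 pairs: at B3LYP-D3(BJ)/def2-SVP the ranking comes out the same in 7, opposite in none, too close to call in 7; the pairs counted for the class include this pair. If a further pair from the class is to be judged, take the difference as it stands at B3LYP/def2-SVP and use that value at B3LYP-D3(BJ)/def2-SVP: eight pairs out of ten stay within 1.9 kcal/mol; in 7 of the 14 ranked pairs the lower member stays the same; one reaction energy alone shifts by 2.6 kcal/mol in the median, at least double the 0.5 kcal/mol of a difference; whether either level is right in itself, these counts do not say. Held against that rule, this pair's difference changes by 2.2 kcal/mol, outside the rule's 1.9 kcal/mol; at B3LYP/def2-SVP as at B3LYP-D3(BJ)/def2-SVP, the lower reaction energy belongs to the methoxymethyl member.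

How often such an estimate holds was counted on some computed cases of the class; for further cases it may hold less often.

A basis as small as def2-SVP describes oxidised sulfur poorly. On the same geometries the more reliable ωB97M-V/def2-TZVP gives reaction energies of -15.3 kcal/mol for the methoxymethyl member and -11.2 kcal/mol for the 3-chlorophenyl member. In electronic energy the step for the 3-chlorophenyl member is therefore downhill, not uphill.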